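The question is how the step `[CH2:5]=[O+:1][O-:2].Clc1ccccc1C[OH:3]>>Clc1ccccc1C[O:3][CH2:5][O:1][OH:2]` runs along its path, and how high its barrier stands.

Two bonds have to be made and one has to be broken: C5-O3 forms, O2-H3 forms, and O3-H3 breaks. The hydrogen H3 therefore changes its oxygen, from O3 to O2. In the same step C5-O1, drawn double on the left, drops to a single bond. The reactants are `[CH2:5]=[O+:1][O-:2]` and `[OH:3]Cc1ccccc1Cl`. In `[CH2:5]=[O+:1][O-:2]` a chain of three heavy atoms runs C5, O1, O2: C5 carries two hydrogens, O1 bears the formal positive charge and O2 the formal negative charge. In `[OH:3]Cc1ccccc1Cl` O3 holds H3 and is joined to a methylene group. That group stands on a benzene ring of six carbons, with a chlorine on the neighbouring ring carbon. In the product `[OH:2][O:1][CH2:5][O:3]Cc1ccccc1Cl` C5 stands between O3 and O1, O1 is bonded to O2, and O2 holds the former H3. O3 ends up joined to two carbons, C5 and the methylene carbon. The formal charges on O1 and O2 are gone on the product side, and the product is neutral. The ring and its chlorine appear unchanged on both sides of the arrow.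

As drawn, from left to right, this step is a gas-phase addition of the O-H bond of a single water or alcohol molecule across a carbonyl oxide.

Before the path itself, two conventions. Unless something else is named, an energy here is an electronic energy at B3LYP-D3(BJ)/def2-SVP in the gas phase, and a barrier is counted from the complex of the two partners. Bond orders are Wiberg bond orders in the IAO basis and charges are IAO charges.

The step is followed from the reactant end to the product end. What are the distances of C5-O3, O2-H3 and O3-H3 near the start of the stretch? At 1% of the stretch of the path in which the bonds change the electronic energy at B3LYP-D3(BJ)/def2-SVP in the gas phase is 5.2 kcal/mol above the complex of the two partners, with C5-O3 at 2.32 Å (bond order 0.13), O2-H3 at 1.71 Å (0.14), O3-H3 at 1.00 Å (0.74).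

Where does the transition state lie? The transition state comes at 30% of the stretch of the path in which the bonds change. How high does it stand? The calculation gives a barrier in electronic energy above the complex of the two partners at B3LYP-D3(BJ)/def2-SVP in the gas phase that comes to 7.3 kcal/mol. Beside it stands a barrier in electronic energy above the complex of the two partners at ωB97M-V/def2-TZVP//B3LYP-D3(BJ)/def2-SVP in the gas phase that comes to 6.1 kcal/mol.

And what do the same three bonds look like at the transition state? At 30% of the stretch of the path in which the bonds change the electronic energy at B3LYP-D3(BJ)/def2-SVP in the gas phase is 7.3 kcal/mol above the complex of the two partners, with C5-O3 at 2.02 Å (bond order 0.33), O2-H3 at 1.49 Å (0.26), O3-H3 at 1.06 Å (0.62).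

How far have these three bonds come there? The three forming and breaking bonds have made 23% of their change in bond order at the transition state, on average: by that measure (under 40% early, over 60% late) it is early; where it lies on the way, in per cent of the stretch, is another measure. Along the path the bonds change in one stage.

Next, the atoms to watch are C5, O3, O2 and H3. At 75% of the stretch of the path in which the bonds change the electronic energy at B3LYP-D3(BJ)/def2-SVP in the gas phase is 19.3 kcal/mol below the complex of the two partners, with C5-O3 at 1.61 Å (bond order 0.83), O2-H3 at 0.99 Å (0.74), O3-H3 at 1.63 Å (0.13).

At 75% of that stretch the path is not yet at its end: the energy there lies 19.3 kcal/mol above the minimum at the product end of the path. For the whole step, the calculation finds a reaction energy of -38.6 kcal/mol in electronic energy between the minima at the two ends of the path at B3LYP-D3(BJ)/def2-SVP in the gas phase.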